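Five atoms form the ring in which the bonds change at the transition state, and they can be picked out of the reaction as drawn: `N#Cc1cccc([N:9]=[N+:2]=[N-:5])c1.CO/[CH:6]=[CH:3]/C>>CO[C@H:6]1[N:5]=[N:2][N:9](c2cccc(C#N)c2)[C@@H:3]1C`. As drawn, from left to right, this step is a 1,3-dipolar cycloaddition of an azide to an alkene. The ring runs N9, N2, N5, C6, C3 and back to N9. N9 is the azide nitrogen that carries the benzene ring with its cyano group, and N5 is the terminal nitrogen of the azide. C6 is the alkene carbon with the methoxy group, and C3 is the alkene carbon with the methyl group. Two bonds form, N9-C3 and N5-C6. C3-C6 drops to a single bond, and N9-N2 drops to a single bond as well. The product is a five-membered ring with a double bond between N5 and N2.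

Anyone planning this reaction wants one number from all that. How high is the climb from the two starting molecules to that ring? And when somebody quotes "the barrier" of one saddle point, which kind of energy stands behind the figure?

The setting, unless another is named: electronic energy, ωB97M-V/def2-TZVP//B3LYP-D3(BJ)/def2-SVP, the gas phase, with a barrier measured from the separated molecules. In bare electronic energy, the step has a barrier that comes to 21.9 kcal/mol above the separated molecules, in electronic energy at ωB97M-V/def2-TZVP//B3LYP-D3(BJ)/def2-SVP in the gas phase.

What happens once the vibrations enter the count? Zero-point energy is the vibrational energy that a molecule keeps even in its lowest state. Counting it, the step has a barrier that comes to 22.3 kcal/mol above the separated molecules, in electronic energy with zero-point energy at ωB97M-V/def2-TZVP//B3LYP-D3(BJ)/def2-SVP in the gas phase. The barrier, counted from the separated molecules, moves by 0.4 kcal/mol when electronic energy with zero-point energy takes the place of electronic energy at B3LYP-D3(BJ)/def2-SVP in the gas phase: the two values count as about the same.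

Heat terms are the next thing to bring in. With enthalpy, the step has a barrier that comes to 22.1 kcal/mol above the separated molecules, in enthalpy at ωB97M-V/def2-TZVP//B3LYP-D3(BJ)/def2-SVP in the gas phase.

Free energy comes next, and the step has a barrier that comes to 34.6 kcal/mol above the separated molecules, in free energy (harmonic, 1 atm) at ωB97M-V/def2-TZVP//B3LYP-D3(BJ)/def2-SVP in the gas phase. The barrier, counted from the separated molecules, rises by 12.7 kcal/mol when free energy (harmonic, 1 atm) takes the place of electronic energy at B3LYP-D3(BJ)/def2-SVP in the gas phase.

How does that figure respond to the way the low modes are handled? With those modes treated separately, the step has a barrier that comes to 35.8 kcal/mol above the separated molecules, in free energy (low modes after Grimme, 1 atm) at ωB97M-V/def2-TZVP//B3LYP-D3(BJ)/def2-SVP in the gas phase.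

The standard state is the remaining choice, and a chemist weighing out reagents thinks in concentrations. Taken at the concentration standard, the harmonic treatment gives a barrier that comes to 32.7 kcal/mol above the separated molecules, in free energy (harmonic, 1 M) at ωB97M-V/def2-TZVP//B3LYP-D3(BJ)/def2-SVP in the gas phase. The low-mode treatment at that standard state gives a barrier that comes to 33.9 kcal/mol above the separated molecules, in free energy (low modes after Grimme, 1 M) at ωB97M-V/def2-TZVP//B3LYP-D3(BJ)/def2-SVP in the gas phase.

Where does the step lead once it is over the top? The path closes with a reaction energy of -21.4 kcal/mol between the minima at the two ends of the path, in electronic energy at B3LYP-D3(BJ)/def2-SVP in the gas phase. The same path shows a reaction energy of -27.0 kcal/mol between the minima at the two ends of the path, in electronic energy at ωB97M-V/def2-TZVP//B3LYP-D3(BJ)/def2-SVP in the gas phase.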